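How high is the barrier of this step, and how far does that number differ from one level of theory to the next?

Let us start with the bonds that have to be made in `O=c1o[c:2](-c2ccccc2)[cH:4][cH:5][cH:1]1.CS[C:8]#[CH:9]>>CS[C:8]1=[CH:9][C@@:2]2(c3ccccc3)OC(=O)[C@@H:1]1[CH:5]=[CH:4]2`: C1-C8 and C2-C9 form, and no bond is drawn as breaking. As drawn, from left to right, this step is a Diels-Alder reaction of a 2-pyrone with an alkyne.

Now read the drawing atom by atom. In the pyrone ring the carbons C2, C4, C5 and C1 run in a row, with the phenyl group on C2 and the carbonyl carbon on C1, and the ring oxygen joins that carbonyl carbon to C2. C4-C2 and C1-C5 each drop to a single bond, and C5-C4 rises to a double bond. In the alkyne, C8 carries the methylthio group and C9 carries a hydrogen, and C8-C9 drops from a triple to a double bond. The six carbons C1, C5, C4, C2, C9 and C8 then make up a new six-membered ring, and the ester group bridges C1 and C2.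

The saddle point of this step and the minima on both sides were optimised at B3LYP-D3(BJ)/def2-SVP, the geometry's own level. Each other level is a single point on those geometries. What does each change of level do to the barrier? And what is the barrier at each level?

Unless something else is named, an energy here is an electronic energy at B3LYP-D3(BJ)/def2-SVP in the gas phase, and a barrier is counted from the separated molecules.

Take the other levels one at a time. For the first of them, in electronic energy in the gas phase, the change from B3LYP-D3(BJ)/def2-SVP to B3LYP-D3(BJ)/def2-TZVP//B3LYP-D3(BJ)/def2-SVP raises the barrier, counted from the separated molecules, by 3.6 kcal/mol. For the second, in electronic energy in the gas phase, the change from B3LYP-D3(BJ)/def2-SVP to ωB97X-D/6-311+G(d,p)//B3LYP-D3(BJ)/def2-SVP raises the barrier, counted from the separated molecules, by 5.4 kcal/mol.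

How high, then, is the saddle point at each level? In the calculation, on the geometries optimised at B3LYP-D3(BJ)/def2-SVP, the saddle point's and those of the minima on both sides, the barrier in electronic energy above the separated molecules in the gas phase comes to 19.4 kcal/mol at B3LYP-D3(BJ)/def2-SVP, 23.0 kcal/mol at B3LYP-D3(BJ)/def2-TZVP and 24.8 kcal/mol at ωB97X-D/6-311+G(d,p).

Now turn to the two ends of the path, the reactants and the product. For the whole step, the calculation yields a -32.8 kcal/mol reaction energy in electronic energy between the separate, relaxed molecules of the two sides at B3LYP-D3(BJ)/def2-SVP in the gas phase. Next in the same order of levels comes a -26.4 kcal/mol reaction energy in electronic energy between the separate, relaxed molecules of the two sides at B3LYP-D3(BJ)/def2-TZVP//B3LYP-D3(BJ)/def2-SVP in the gas phase. The remaining level brings a -36.0 kcal/mol reaction energy in electronic energy between the separate, relaxed molecules of the two sides at ωB97X-D/6-311+G(d,p)//B3LYP-D3(BJ)/def2-SVP in the gas phase.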